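What could the forecaster see, and what not? It had the drawn reaction, `C[C:2](C#N)([CH3:9])[CH2:8][CH3:7]>>[CH2:7]=[CH2:8].C[C:2](C#N)=[CH2:9].[H][H]`, the list of bonds that change, and the level and medium of the calculation. It had no length, no bond order and no energy.

What do the structures say by themselves? The reactant `[CH3:7][CH2:8][C:2](C)([CH3:9])C#N` has a quaternary carbon, C2, that bears a cyano group, two methyl groups and an ethyl group. C9 is the carbon of one of the methyl groups and carries H9. C8 and C7 are the two carbons of the ethyl group, and H7 sits on C7. On the product side stand `[CH2:7]=[CH2:8]`, `[CH2:9]=[C:2](C)C#N` and `[H][H]`. Three bonds break: C7-H7, C8-C2 and C9-H9. One bond, H7-H9, forms. C7-C8 rises to a double bond, and C2-C9 rises to a double bond as well. The reacting atoms H9, C9, C2, C8, C7 and H7 form a ring of six atoms at the transition state.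

How high did the forecaster expect the barrier to be? The forecaster reasoned that expelling dihydrogen from two unactivated carbons is very demanding. It reasoned that the two hydrogens would have to approach each other while both are still bound to carbon, and that nothing would polarise one as a hydride and the other as a proton. The forecaster thought that the cyano group on C2 should stabilise the character developing there as C8-C2 stretches, and that this should take something off the barrier. It expected the quaternary centre to help the cleavage a little too.

Which lengths did it expect for the two bonds to hydrogen? The forecaster argued that an advanced cleavage of C8-C2 would leave the ethyl carbons ready to give up H7, so that C7-H7 should be markedly stretched. It expected C9-H9 to be stretched somewhat less, since it thought that the breaking of this bond would be coupled to the making of the double bond toward C2.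

What look did it expect for the transition state? The forecaster judged that both bonds to hydrogen would be much elongated and that the step would cost a great deal of energy. It concluded that the transition state should stand closer to the products than to the reactant.

Bond orders (Wiberg, IAO basis) and IAO charges are ours, at B3LYP-D3(BJ)/def2-SVP on the geometries of the data set of Grambow, Pattanaik and Green, as is any energy named at that level. The saddle point and the energies at B97-D3/def2-mSVP are that set's own: electronic energies in the gas phase, each side as the set optimised it, the molecules of a side together as one complex. The set checked that the motion of the imaginary mode fits the bonds that change, and it reports no path followed down from the saddle point.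

How long is the bond from C7 to its hydrogen? The optimised structures have C7-H7 at 1.10 Å in the reactant and C7-H7 at 1.58 Å at the transition state. On this length, the forecast of 1.55 Å for C7-H7 is 0.03 Å shorter than the calculated value and counts as a hit.

And the bond on the methyl side? Here the geometries show C9-H9 at 1.10 Å in the reactant and C9-H9 at 1.52 Å at the transition state. The forecast of 1.40 Å for C9-H9 is 0.12 Å shorter than the calculated value and counts as a hit.

What of the other two bonds of the ring? The carbon-carbon bond has C8-C2 at 1.56 Å in the reactant and C8-C2 at 2.60 Å at the transition state. The new bond between the hydrogens shows H7-H9 at 0.87 Å, beside H7-H9 at 0.75 Å in the products' complex. The saddle point itself has a single imaginary frequency of 923i cm-1.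

How far has each bond come in bond order? For the two bonds to hydrogen, C7-H7 stands at 71% of its change in bond order at the transition state, and C9-H9 stands at 66% of its change in bond order. At the transition state, C7-H7 and C9-H9 are about equally far along. For the other two, C8-C2 stands at 77% of its change in bond order at the transition state, and H7-H9 stands at 58% of its change in bond order. The two bonds that turn double carry a bond order of 1.66 for C7-C8 and a bond order of 1.50 for C2-C9. Over the whole ring, the four forming and breaking bonds have made 68% of their change in bond order on average, and the analysis yields a synchronicity of 0.94 at the transition state. As to the place of the saddle point between the two sides, the blind forecast that the transition state would be late holds: this is a late transition state.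

How high does it all stand? The calculation gives a reaction energy that comes to 54.9 kcal/mol. For the way back there is a 26.3 kcal/mol reverse barrier above the products' complex. In the forward direction the data set has a barrier above the reactant that comes to 81.2 kcal/mol. For this energy, the blind forecast of 105.0 kcal/mol for the barrier lies 23.8 kcal/mol over the calculated value.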